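What stays the same in both reactions is the ring and everything that happens to it, as the ethyl member draws it: `CC[C:3]1=[CH:7][CH:5]=[CH:8][CH2:2][S:1]1>>CC[C:3](/[CH:7]=[CH:5]\[CH:8]=[CH2:2])=[S:1]`. The methoxycarbonyl member carries the same labels on the same atoms: `COC(=O)[C:3]1=[CH:7][CH:5]=[CH:8][CH2:2][S:1]1>>COC(=O)[C:3](/[CH:7]=[CH:5]\[CH:8]=[CH2:2])=[S:1]`. In each, S1-C2 breaks and the ring opens to a chain that ends in a methylene group at C2. S1-C3 rises to a double bond, C2-C8 rises to a double bond, and C5-C7 rises to a double bond, while C8-C5 drops to a single bond and C7-C3 drops to a single bond.

One thing differs: the group on C3, ethyl in one reaction and methoxycarbonyl in the other. C3 is bonded to S1, one end of the breaking bond, and as drawn it keeps all its neighbours. The group therefore stands one atom away from the bond that breaks.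

A careful reader wants three things established before saying anything about that group. What does the change do to the barrier? What happens to the breaking bond at the transition state? And where does each reaction end? The drawings answer none of these, and numbers are needed.

The setting, unless another is named: electronic energy, ωB97M-V/def2-TZVP//B3LYP-D3(BJ)/def2-SVP, the gas phase, with a barrier measured from the reactant at its lowest located minimum. Start with the barrier, the quantity everything else is asked about. In the calculation, from the methoxycarbonyl member to the ethyl member the barrier in electronic energy above the reactant at its lowest located minimum at ωB97M-V/def2-TZVP//B3LYP-D3(BJ)/def2-SVP in the gas phase goes down by 2.8 kcal/mol, from 35.8 kcal/mol to 33.0 kcal/mol.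

A barrier alone says nothing about the structure at its top, so each saddle point has to be inspected. How stretched is the breaking bond in each? The optimised structures have S1-C2 measuring 2.61 Å at the transition state of the ethyl member and S1-C2 measuring 2.64 Å at the transition state of the methoxycarbonyl member.

How far has the change come at each saddle point? For the terms: bond orders are Wiberg bond orders in the IAO basis, at B3LYP-D3(BJ)/def2-SVP. On that question, the transition state is late in both members.

That leaves the far end of the step, the open chain weighed against its ring. Set side by side, the reaction energy in electronic energy between the reactant and the product, each at its lowest located minimum at ωB97M-V/def2-TZVP//B3LYP-D3(BJ)/def2-SVP in the gas phase for the methoxycarbonyl member, 25.3 kcal/mol, is higher than that for the ethyl member, 20.4 kcal/mol.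

Does the answer on the barriers hang on the level used for the energies? For comparison, the barrier in electronic energy above the reactant at its lowest located minimum at B3LYP-D3(BJ)/def2-SVP in the gas phase for the ethyl member, 25.6 kcal/mol, is lower than that for the methoxycarbonyl member, 28.5 kcal/mol.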